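The azide `N#CC[N:4]=[N+:8]=[N-:6]` carries a cyanomethyl group on N4; N8 is the central nitrogen with the formal positive charge, and N6 is the terminal nitrogen with the formal negative charge. The alkyne `[CH:5]#[C:3]C(=O)N(C)C` has the dimethylamide carbonyl group on C3, while C5 bears only a hydrogen.

Which atoms must join? In the product `CN(C)C(=O)[c:3]1[n:6][n:8][n:4](CC#N)[cH:5]1` the substituted nitrogen N4 is bonded to the unsubstituted carbon C5, and the terminal nitrogen N6 is bonded to C3, the carbon next to the amide carbonyl. N4-C5 forms and N6-C3 forms. These two new bonds close a five-membered ring made of three nitrogens and two carbons. The cyanomethyl group and the amide group stay as they were drawn.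

What happens to the bonds already there? The triple bond C5-C3 of the alkyne is drawn as a ring bond in the product. The whole change is written as `N#CC[N:4]=[N+:8]=[N-:6].CN(C)C(=O)[C:3]#[CH:5]>>CN(C)C(=O)[c:3]1[n:6][n:8][n:4](CC#N)[cH:5]1`.

How high is the saddle point of this step, and how does that height depend on the level that evaluates it? For the energies a convention is needed: the level is B3LYP-D3(BJ)/def2-SVP in the gas phase and the energies are given in electronic energy, unless something else is named; a barrier is counted from the separated molecules. The saddle point and the minima on both sides were optimised at this level, and every other level is a single point on those structures.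

What does the change to the first of the other levels do? In the calculation, going from B3LYP-D3(BJ)/def2-SVP to PBE0-D3(BJ)/def2-TZVP//B3LYP-D3(BJ)/def2-SVP, in electronic energy in the gas phase, raises the barrier, counted from the separated molecules, by 2.8 kcal/mol.

And the change to the remaining level? Here going from B3LYP-D3(BJ)/def2-SVP to ωB97X-D/def2-SVP//B3LYP-D3(BJ)/def2-SVP, in electronic energy in the gas phase, raises the barrier, counted from the separated molecules, by 3.9 kcal/mol.

What are the barriers themselves? At the geometry's own level the computed result is a barrier in electronic energy above the separated molecules at B3LYP-D3(BJ)/def2-SVP in the gas phase that comes to 11.1 kcal/mol. The second level yields a barrier in electronic energy above the separated molecules at PBE0-D3(BJ)/def2-TZVP//B3LYP-D3(BJ)/def2-SVP in the gas phase that comes to 13.9 kcal/mol. The third evaluation ends with a barrier in electronic energy above the separated molecules at ωB97X-D/def2-SVP//B3LYP-D3(BJ)/def2-SVP in the gas phase that comes to 15.0 kcal/mol.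

What does ring closure return once both new bonds are made? The optimised molecules of the two sides give a reaction energy in electronic energy between the separate, relaxed molecules of the two sides at B3LYP-D3(BJ)/def2-SVP in the gas phase that comes to -77.3 kcal/mol. The single points that come next give a reaction energy in electronic energy between the separate, relaxed molecules of the two sides at PBE0-D3(BJ)/def2-TZVP//B3LYP-D3(BJ)/def2-SVP in the gas phase that comes to -79.2 kcal/mol. For the remaining level the calculation finds a reaction energy in electronic energy between the separate, relaxed molecules of the two sides at ωB97X-D/def2-SVP//B3LYP-D3(BJ)/def2-SVP in the gas phase that comes to -83.9 kcal/mol. Outside that comparison, ωB97M-V/def2-TZVP, which benchmarks usually find more accurate, gives this step a barrier of 16.3 kcal/mol and a reaction energy of -75.9 kcal/mol on the same geometries.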